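Look at what sits on the carbon and the oxygen of this carbonyl group, as drawn: `C1C[C:6](=[O+:4][BH3-:8])C1>>C1C[CH:6]([O:4][BH2:8])C1`. As drawn, from left to right, this step is a hydride shift from boron to carbon in the Lewis adduct of a borane and a carbonyl compound.

What do you see on the left? The ketone part is cyclobutanone. C6 is one of the four ring carbons, and its two neighbours in the ring are methylene groups. C6 bears no hydrogen of its own on the left, and it carries a double bond to O4. O4 carries a single bond to B8, so the oxygen has two partners, one carbon and one boron.

What about the formal charges? O4 is drawn with a positive charge and B8 with a negative charge. These two charges stand on neighbouring atoms, and the molecule as a whole is neutral. B8 bears three hydrogens, and H8 is one of them.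

Which hydrogen is involved? It is H8, and its two ends are B8 and C6. These two atoms are two bonds apart along the chain through O4.

Which bonds must change? B8-H8 breaks and H8-C6 forms, in the same step. C6-O4 drops to a single bond. None of the ring bonds stands among the changes.

What is new in the product? C6 now bears the former H8 and has four single bonds. O4 bears C6 and B8 and has no formal charge. B8 bears two hydrogens and has no formal charge either.

Both barriers are electronic energies in the gas phase, counted from the reactant at its lowest located minimum, on geometries from B3LYP-D3(BJ)/def2-SVP. From B3LYP-D3(BJ)/def2-SVP to ωB97M-V/def2-TZVP this step's barrier goes from 16.0 kcal/mol to 13.7 kcal/mol: by -2.3 kcal/mol. For that change the class's median is -1.8 kcal/mol over 120 steps computed alike; eight of ten lie between -2.6 kcal/mol and -0.8 kcal/mol; this step lies inside that span. For a next step of this class computed alike: add the class's median to the barrier at B3LYP-D3(BJ)/def2-SVP and allow for 1.0 kcal/mol: in eight of ten or more of these steps the sum lay that near the barrier at ωB97M-V/def2-TZVP. For this step the sum is 14.2 kcal/mol and the barrier at ωB97M-V/def2-TZVP 13.7 kcal/mol: 0.5 kcal/mol apart, within the allowance; without the median added the miss is 2.3 kcal/mol; this step is one of the 120 steps counted.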